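In `C[Si](C)(C)O[C:9](=[CH2:8])[CH2:3][Se@:1](C)=[O:4]>>C[Si](C)(C)O[C:9]([CH2:8][O:4][Se:1]C)=[CH2:3]`, C8-O4 has to form and C3-Se1 has to break. As drawn, from left to right, this step is a [2,3]-sigmatropic rearrangement of an allylic sulfoxide or selenoxide (the Mislow-Evans type). What is the starting molecule? It is `[CH2:8]=[C:9]([CH2:3][Se@:1](C)=[O:4])O[Si](C)(C)C`, a three-carbon allyl chain of C8, C9 and C3 with a selenoxide at one end. C8 is a terminal methylene, double-bonded to C9. C9 is the middle carbon, and it carries a trimethylsilyloxy group: the alkene is a silyl enol ether. C3 is a methylene, joined to C9 on one side and to Se1 on the other. What does selenium carry? Three groups as drawn: C3, a methyl group and O4, the selenoxide oxygen, drawn with a double bond to Se1. The drawing also fixes a configuration at Se1. Which atoms take part? At the saddle point the reacting atoms form a ring of five atoms: C8, C9, C3, Se1 and O4. The trimethylsilyloxy group and the methyl group on selenium stand outside that ring. Three further bonds change besides the two you began with: C9-C3 rises to a double bond, C8-C9 drops to a single bond, and Se1-O4 drops to a single bond. And what do you have at the end? The product is `[CH2:3]=[C:9]([CH2:8][O:4][Se:1]C)O[Si](C)(C)C`. C8 is now a methylene carrying O4, and Se1 now carries O4 and the methyl group, each by a single bond. C9 keeps its trimethylsilyloxy group, and C3 is now the methylene end of the silyl enol ether. Gas phase, electronic energies, barriers from the reactant at its lowest located minimum; the geometries come from B3LYP-D3(BJ)/def2-SVP. -1.1 kcal/mol: by so much this step's barrier moves from B3LYP/def2-SVP, 15.7 kcal/mol, to B3LYP-D3(BJ)/def2-SVP, 14.6 kcal/mol. The class's own record, 99 steps computed alike: a median move of -0.8 kcal/mol, eight of ten from -1.5 kcal/mol to +0.1 kcal/mol: this step lies inside that span. The barrier at B3LYP/def2-SVP with the class's median added came within 0.9 kcal/mol of the barrier at B3LYP-D3(BJ)/def2-SVP in eight of ten or more of these steps: allow for as much on a next step of the class. This step's own sum, 14.9 kcal/mol, misses its barrier at B3LYP-D3(BJ)/def2-SVP by 0.3 kcal/mol: within the allowance; without the median added the miss is 1.1 kcal/mol; this step is one of the 99 steps counted. With the geometries unchanged, a better level, ωB97M-V/def2-TZVP, gives this step a barrier of 23.0 kcal/mol.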